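`COC(=O)[C:3]1=[C:7](c2ccc(Cl)cc2)[CH2:4][N:9]=[N:6][CH2:2]1`

C4-N9 and C2-N6 are the bonds at stake in `COC(=O)[C:3]1=[C:7](c2ccc(Cl)cc2)[CH2:4][N:9]=[N:6][CH2:2]1>>COC(=O)[C:3]([C:7](c1ccc(Cl)cc1)=[CH2:4])=[CH2:2].[N:9]#[N:6]`. As drawn, from left to right, this step is a retro-Diels-Alder loss of dinitrogen from a 3,6-dihydropyridazine to a diene.

What stands on the left? One molecule, a ring of six atoms: four carbons and two nitrogens, the nitrogens next to each other. C3 and C7 share a carbon-carbon double bond, and N9 and N6 share a nitrogen-nitrogen double bond. C4 links C7 to N9, and C2 links C3 to N6.

What stands on the right? Two separate molecules. One is an open chain of four carbons in the row C2, C3, C7, C4, with a double bond at each end of the chain. The other is dinitrogen, built from N9 and N6 alone.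

Which bonds are gone, and which are new? Two bonds break: C4-N9 and C2-N6. Between atoms that were apart in the ring, no bond forms. The new bonding lies in the order of bonds already present. C4-C7 rises to a double bond. C3-C2 rises to a double bond. N6-N9 rises to a triple bond. C7-C3 drops to a single bond.

What sits at the reacting atoms? C3 carries a methyl ester group, attached through the carbonyl carbon. C7 carries a phenyl ring with a chlorine atom at the para position. C4 and C2 each carry two hydrogens, and N9 and N6 carry none.

One set of geometries, optimised at B3LYP-D3(BJ)/def2-SVP, serves both levels; electronic energies in the gas phase are used throughout; by reaction energy is meant the difference between the separate, relaxed molecules of the two sides. From B3LYP-D3(BJ)/def2-SVP to B3LYP-D3(BJ)/def2-TZVP this step's reaction energy goes from -28.9 kcal/mol to -35.2 kcal/mol, a shift of -6.3 kcal/mol. In this class, with 345 steps counted, the median shift is -6.1 kcal/mol, with eight of ten between -6.6 kcal/mol and -5.5 kcal/mol; this step, one of those counted, lies inside that span. Given a further step of the class, its reaction energy at B3LYP-D3(BJ)/def2-SVP less 6.1 kcal/mol stands for the one at B3LYP-D3(BJ)/def2-TZVP, allowing 0.6 kcal/mol, that span's farthest reach from its median; the margin tells how well the one level can stand in for the other in this class, not how accurate either is. Applied to this step, the rule turns -28.9 kcal/mol into -35.0 kcal/mol (less 6.1 kcal/mol), against -35.2 kcal/mol at B3LYP-D3(BJ)/def2-TZVP, 0.2 kcal/mol away, inside the margin.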